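Look at the ring with me, and start where the forecaster started. The forecaster thought at once of a cycloaddition run backwards. It reasoned that the ring would split in a single pericyclic motion and that nothing ionic or radical would be needed.

What do you have in front of you? The reactant is `C[CH:8]1[CH:3]=[N:4][O:1][CH2:2]1`, a five-membered ring in which O1 is bonded to both N4 and C2, and C8 carries the methyl group. On the product side stand `[N+:4](=[O:1])=[CH-:3]` and `C[CH:8]=[CH2:2]`. Two ring bonds have to go: C8-C3 breaks, and C2-O1 breaks. C8-C2 rises to a double bond in the alkene fragment, and O1-N4 rises to a double bond in the other fragment as drawn.

How high should the climb be? The forecaster reasoned that the reverse direction, joining the two fragments, should release a great deal of energy, since two pi bonds would be traded for two sigma bonds. It thought of the three-atom fragment as a high-energy species. The forecaster concluded that the ring opening should cost that whole reaction energy and the joining barrier on top. The methyl group on C8 was expected to change little.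

What should the saddle point look like? The forecaster argued that a step so costly should have a transition state resembling the products, with both breaking bonds long. It expected a late transition state. And which of the two gaps should be the wider one? The forecaster judged that the carbon-oxygen contact would give way more reluctantly, so that C2-O1 should stay the shorter. It thought that the methyl group would push the C8-C3 separation outward.

Now to the optimised structures, geometry before energy. You begin with the carbon-carbon bond of the ring, where the calculation has C8-C3 measuring 1.51 Å at the reactant end of the path. At the saddle point you find C8-C3 measuring 2.19 Å at the transition state. For this distance, the forecast of 2.25 Å for C8-C3 came out 0.06 Å too long, which counts as a hit.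

Turn to the other breaking bond. The optimised ring has C2-O1 measuring 1.44 Å at the reactant end of the path, and the stretched structure shows C2-O1 measuring 2.37 Å at the transition state. The forecast of 2.15 Å for C2-O1 came out 0.22 Å too short. The guess that C2-O1 would stay shorter than C8-C3 did not hold.

Is this structure a true saddle point? It has a single imaginary frequency of 433i cm-1, and along the path the bonds change in one stage. You can also ask how that mode is divided: of the stretching of the two breaking bonds in the imaginary mode, C8-C3 makes up 75%.

Lengths tell you where the atoms are; how far have the bonds themselves changed? One convention is needed here: charges are IAO charges and bond orders are Wiberg bond orders in the IAO basis, at B3LYP-D3(BJ)/def2-SVP. With that fixed, C8-C3 has covered 69% of the way to its product bond order at the transition state, and C2-O1 has covered 76% of the way to its product bond order. In the computed bond orders, on average the two breaking bonds stand at 72% of their change in bond order. The bonds that stay in the fragments can be read too: the alkene end shows a C8-C2 bond order of 1.65, and the three-atom fragment has a C3-N4 bond order of 2.14 and an O1-N4 bond order of 1.43. As to where on the path the saddle point lies, the blind forecast that the transition state would be late holds: the saddle point is late.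

That leaves the energies, and you need to know how they are counted: the level is M06-2X/def2-TZVP//B3LYP-D3(BJ)/def2-SVP in the gas phase and the energies are given in electronic energy, unless something else is named; a barrier is counted from the minimum at the reactant end of the path. What does it cost to go from the ring to the pair of fragments? The computed path ends with a 42.8 kcal/mol reaction energy in electronic energy between the minima at the two ends of the path at M06-2X/def2-TZVP//B3LYP-D3(BJ)/def2-SVP in the gas phase. And the top of the path? There the calculation yields a barrier in electronic energy above the minimum at the reactant end of the path at M06-2X/def2-TZVP//B3LYP-D3(BJ)/def2-SVP in the gas phase that comes to 63.8 kcal/mol. On the height of the climb, the blind forecast of 48.0 kcal/mol for the barrier in electronic energy above the minimum at the reactant end of the path at M06-2X/def2-TZVP//B3LYP-D3(BJ)/def2-SVP in the gas phase came out 15.8 kcal/mol too low.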